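The structures of this case, `COC[C-:9]([N+:1]#[C:10]C)[CH:3]=[C:6](C)[CH3:5]>>COC[C:9](/[N:1]=[CH:10]/C)=[CH:3]/[C:6](C)=[CH2:5]`, show which groups stand on and beside the reacting atoms. C10 carries a methyl group and is bonded to N1, which bears the formal positive charge. C9 bears the formal negative charge; it carries a methoxymethyl group and is joined to N1 and to C3. C3 holds one hydrogen, and C6 carries two methyl groups, of which C5 is the carbon that gives up H5. As drawn, from left to right, this step is a [1,6] shift of hydrogen from a methyl group, cis to the dipole on the far carbon of the vinyl group, to the nitrile carbon of a C-vinyl nitrile ylide, giving a 2-azatriene.

Counting along the drawn chain C5, C6, C3, C9, N1, C10 gives six atoms, with H5 on one end in the reactant and on the other end in the product. H5-C5 breaks and H5-C10 forms. C5-C6 and C3-C9 each rise to a double bond, C6-C3 drops to a single bond, and N1-C10 drops from a triple to a double bond. In the drawn product N1 and C9 carry no formal charge, the methoxymethyl group still stands on C9, and the methyl group still stands on C10.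

Unless something else is named, barriers are counted from the minimum at the reactant end of the path and given in electronic energy, in the gas phase, at B3LYP-D3(BJ)/def2-SVP. The bond orders are of Wiberg's kind, in the IAO basis. The path runs in one stage. The drawing leaves open where the transition state lies, how far the bonds to H5 have changed there, and how high the barrier stands.

The atoms to watch along the path are H5, C5 and C10. For H5 between these two carbons, 3% of the way along the stretch of the path in which the bonds change, the electronic energy at B3LYP-D3(BJ)/def2-SVP in the gas phase lies 4.5 kcal/mol above the minimum at the reactant end of the path; H5-C10 measures 2.09 Å (bond order 0.05), H5-C5 measures 1.11 Å (0.89).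

Where does the transition state lie? The transition state is reached at 59% of the stretch of the path in which the bonds change.

How far have H5-C5 and H5-C10 changed in bond order at that point? At the transition state the two forming and breaking bonds stand, on average, at 44% of their change in bond order; under 40% counts as early and over 60% as late, so it is central; the per cent of the stretch measures something else, the place on the way.

How high does the path climb to reach it? The calculation gives a barrier that comes to 11.7 kcal/mol above the minimum at the reactant end of the path, in electronic energy at B3LYP-D3(BJ)/def2-SVP in the gas phase. Beside it stands a barrier that comes to 14.8 kcal/mol above the minimum at the reactant end of the path, in electronic energy at ωB97M-V/def2-TZVP//B3LYP-D3(BJ)/def2-SVP in the gas phase.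

Then, for H5 between C5 and C10, 75% of the way along the stretch of the path in which the bonds change, the electronic energy at B3LYP-D3(BJ)/def2-SVP in the gas phase lies 4.2 kcal/mol above the minimum at the reactant end of the path; H5-C10 measures 1.15 Å (bond order 0.76), H5-C5 measures 1.66 Å (0.16).

The path goes on beyond the point at 75% of that stretch: the energy there is still 21.7 kcal/mol above the minimum at the product end of the path. For the whole step, the calculation finds a reaction energy of -17.5 kcal/mol between the minima at the two ends of the path, in electronic energy at B3LYP-D3(BJ)/def2-SVP in the gas phase.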